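`N/[CH:5]=[CH:4]/[C:9](O)=[O:2]`

What barrier does this closure of an open chain to a four-membered ring have in two kinds of calculation on one set of geometries, and what does that say for a next step of its class? An amino group and a hydrogen sit on C5, a hydrogen and the carboxylic acid group sit on C4, and the acid carbon C9 bears a hydroxyl group and the carbonyl oxygen O2, in the step `N/[CH:5]=[CH:4]/[C:9](O)=[O:2]>>N[C@H:5]1[O:2][C:9](O)=[CH:4]1`. In this step, as in every member of its class, a carbon-oxygen bond forms, a carbon-carbon single bond becomes a double bond, a carbon-carbon double bond becomes a single bond and a carbon-oxygen double bond becomes a single bond; the members are steps that start from one molecule, all from a public data set and recomputed here. The class takes in which changing bonds share an atom and leaves out all else in a structure; in size the members go up to 9 non-hydrogen atoms. The reactant is an unsaturated carboxylic acid with a chain of three carbons, C5, C4 and C9, and a double bond between C4 and C5. O2 and C5 stand at the two ends of the run O2, C9, C4, C5, linked through three bonds. The new bond C5-O2 forms between those two ends. C4-C5 drops to a single bond, C9-C4 rises to a double bond, and C9-O2 drops to a single bond. The product holds a new four-membered ring of one oxygen and three carbons, with a double bond inside it. C5, a stereocentre as drawn, now bears the amino group, a hydrogen and O2, and C9 now bears two singly bonded oxygens, its hydroxyl group and O2. Both barriers are electronic energies in the gas phase, counted from the minimum at the reactant end of the path, on geometries from B3LYP-D3(BJ)/def2-SVP. -2.6 kcal/mol: by so much this step's barrier moves from B3LYP-D3(BJ)/def2-SVP, 43.7 kcal/mol, to ωB97M-V/def2-TZVP, 41.1 kcal/mol. Of its class 123 steps are computed alike: for them that move has a median of -2.1 kcal/mol, and eight of ten lie between -4.3 kcal/mol and -0.6 kcal/mol: this step lies inside that span. Here the allowance outweighs the class's median move, -2.1 kcal/mol; take the barrier at B3LYP-D3(BJ)/def2-SVP of a next step computed alike and add the median of its class; the barrier at ωB97M-V/def2-TZVP should lie within 2.2 kcal/mol of that: the sum lay that near in eight of ten or more of the steps counted. If nothing is added, this step's barrier at B3LYP-D3(BJ)/def2-SVP is 2.6 kcal/mol off the one at ωB97M-V/def2-TZVP; adding the median gives 41.6 kcal/mol and leaves 0.5 kcal/mol: within the allowance. This step is itself among the 123 steps counted.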